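`C(NC(OC(C)(C)C)=O)COc1ccc([c:5]c1OC)N(C[CH:2]=[CH2:7])C(=O)N[C@@H](C)c1ccccc1`

Student: I can draw this ring closure, but what can I read from the structures, and what needs a calculation?

Tutor: How close are C5 and C2 at the transition state, and what does reaching it cost? Let us take the structures first: `C(NC(OC(C)(C)C)=O)COc1ccc([c:5]c1OC)N(C[CH:2]=[CH2:7])C(=O)N[C@@H](C)c1ccccc1>>O=C(N[C@@H](C)c1ccccc1)N1C[C@@H:2]([c:5]2c1ccc(OCCNC(OC(C)(C)C)=O)c2OC)[CH2:7]`

What happens here is a closure of a five-membered ring by an aryl radical onto an allyl group.

In the reactant, C5 carries the radical. This ring carbon sits between the carbon bearing the methoxy group and the carbon bearing nitrogen. The ring carbon beyond the methoxy carbon bears an oxygen-linked chain that ends in a tert-butyl carbamate. The nitrogen holds the allyl group and also a carbonyl group, which is linked to a second nitrogen with a chiral phenylethyl group. Within the allyl group, C2 is the inner alkene carbon and C7 is the terminal one.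

Now the bonds. C2-C5 forms, and C7-C2 becomes single. In the product, C7 is a methylene end that carries the radical. Counting around the new ring of the product gives five atoms, nitrogen among them.

That leaves the questions the drawing cannot answer. How long are these two bonds at the saddle point? The optimised structure there has C2-C5 at 2.28 Å in the transition structure and a C7-C2 distance of 1.35 Å at the transition state. For the alkene bond, compare a C7-C2 distance of 1.32 Å at the start of the path. The other side of the step shows C2-C5 at 1.52 Å at the end of the path and a C7-C2 distance of 1.49 Å at the path's product end.

How high does the barrier lie, then, and where does the step finish? For the energies, barriers count from the minimum on the reactant side, as gas-phase free energy (298 K, 1 atm, low modes after Grimme). Both geometries and energies rest on a neural network potential, OrbMol v2. The calculation shows a barrier of 6.6 kcal/mol. Closing the ring comes with a -26.8 kcal/mol reaction energy between the minima at either end. The path was followed from one starting conformer. The potential was built to copy ωB97M-V with def2-TZVPD.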